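The reaction is `COC(OC)[C:3](=[O:4])/[CH:2]=[C:7](/C)[O:1][SiH3:5]>>COC(OC)/[C:3]([O:4][SiH3:5])=[CH:2]/[C:7](C)=[O:1]`. O4-Si5 forms, and O1-Si5 breaks. The step drawn here, read from left to right, is a 1,5-shift of a silyl group between the two oxygens of a silyl enol ether of a 1,3-dicarbonyl compound.

The reactant, `COC(OC)[C:3](=[O:4])/[CH:2]=[C:7](/C)[O:1][SiH3:5]`, carries the silyl group on O1, and Si5 bears three hydrogens beside that oxygen. O1 is the enol oxygen: it is bonded to C7, and C7 is joined by a double bond to C2. C7 also bears a methyl group, and C2 bears one hydrogen. A single bond joins C2 to C3, the ketone carbon, whose double bond goes to O4. The third neighbour of C3 is a dimethoxymethyl group, a carbon that holds two methoxy groups and one hydrogen. A chain of five atoms, O1, C7, C2, C3 and O4, therefore links the two oxygens, and Si5 is attached at one end of it. As drawn, C3 and O1 stand on the same side of the C2-C7 double bond, and the methyl group stands on the opposite side. No atom in either structure carries a formal charge.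

Reactant and product are isomers, and every carbon-carbon connection of the reactant stands in the product. Si5 keeps its three hydrogens. The change lies in the bonds of the chain: C3-C2 rises to a double bond, C7-O1 rises to a double bond, O4-C3 drops to a single bond, and C2-C7 drops to a single bond. In the product, `COC(OC)/[C:3](=[CH:2]/[C:7](C)=[O:1])[O:4][SiH3:5]`, the silyl group stands on O4, C7 is the ketone carbon with its methyl group, and C3 is the enol carbon with its dimethoxymethyl group. O4 and C7 stand on the same side of the new C3-C2 double bond.

Both barriers count from the reactant at its lowest located minimum, at B3LYP-D3(BJ)/def2-SVP, with geometries and harmonic frequencies of that level, as an ideal gas at 298.15 K and 1 atm; in this class one molecule passes through the saddle point. From electronic to Gibbs free energy a barrier adds three changes: zero-point energy, thermal enthalpy, and entropy times minus the temperature. A correction of +1.1 kcal/mol leads from 4.6 kcal/mol in electronic energy to 5.7 kcal/mol in free energy. By itself the entropy term is +1.7 kcal/mol: on one molecule's way to the saddle point, translation and nearly all rotation stay as they were. Over 106 counted reactions of the class: a median of +1.2 kcal/mol, +0.4 kcal/mol to +2.2 kcal/mol for four in five; here it lies inside that range. Among these reactions a correction of +1.2 kcal/mol brought the electronic barrier to the one in free energy, within a margin of 1.0 kcal/mol, in at least four cases in five. For this reaction the sum is 5.8 kcal/mol, the computed barrier 5.7 kcal/mol: a gap of 0.1 kcal/mol, inside the margin.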